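The groups at the reacting atoms can be read straight off the drawing: `C[S:2][O:4][C:3](C)(C)[C:8]#[C:7]C(F)F>>C[S@@:2](=[O:4])[C:7](C(F)F)=[C:8]=[C:3](C)C`. As drawn, from left to right, this step is a [2,3]-sigmatropic rearrangement of a propargylic sulfenate to an allenyl sulfoxide. The starting molecule is a chain with a sulfur-oxygen link at one end and an alkyne at the other. S2 carries a methyl group and is bonded to O4, and O4 sits on C3. C3 is a tertiary carbon: it carries two methyl groups and joins the alkyne at C8. The other alkyne carbon, C7, carries a difluoromethyl group. Across the step, C7-S2 forms and C3-O4 breaks, and the reacting atoms form a ring of five atoms at the saddle point. O4-S2 rises to a double bond, C8-C3 rises to a double bond, and C7-C8 drops from a triple to a double bond. What is new in `C[C:3](C)=[C:8]=[C:7](C(F)F)[S@@:2](C)=[O:4]` is an allene running from C7 through C8 to C3. Its C7 end now bears the sulfoxide sulfur S2 and the difluoromethyl group, and its C3 end bears the two methyl groups. S2 now bears O4, its methyl group and C7. On geometries from B3LYP-D3(BJ)/def2-SVP throughout: electronic energies in the gas phase, with barriers from the reactant at its lowest located minimum. This step's barrier reads 17.3 kcal/mol at M06-2X/def2-TZVP and 15.1 kcal/mol at ωB97M-V/def2-TZVP, a move by -2.2 kcal/mol. In its class 138 steps are computed alike, median move -1.9 kcal/mol; eight of ten are found in the span from -2.5 kcal/mol to -1.2 kcal/mol: this step lies inside that span. For a next step computed alike expect the barrier at ωB97M-V/def2-TZVP within 0.7 kcal/mol of its barrier at M06-2X/def2-TZVP plus the class's median: the sum lay that near in eight of ten or more of the steps counted. Taken as it is, this step's barrier at M06-2X/def2-TZVP misses the one at ωB97M-V/def2-TZVP by 2.2 kcal/mol; the sum with the median is 15.4 kcal/mol, 0.3 kcal/mol the distance left: within the allowance. The 138 steps counted do not include this step.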